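Which bonds have to be made, and which have to change, in `CC(=O)[N-:6]/[N+:3](C)=[N:8]/C.C=CC[CH:9]=[CH2:2]>>C=CC[C@@H:9]1[N:8](C)[N:3](C)[N:6](C(C)=O)[CH2:2]1`? Two bonds form: N8-C9 and N6-C2. N8-N3 drops to a single bond, and C9-C2 drops to a single bond. No bond breaks outright, and all of this belongs to the same step.

What does the nitrogen partner bring? `C/[N:8]=[N+:3](\C)[N-:6]C(C)=O` is an open chain of three nitrogens. N6 at one end carries the acetyl group and the formal negative charge. N3 in the middle carries a methyl group and the formal positive charge. N8 at the other end carries a methyl group and is double-bonded to N3. Each end of the chain receives one new bond, and N3 receives none.

What does the carbon partner bring? `C=CC[CH:9]=[CH2:2]` has five carbons in a row and two terminal double bonds, with one methylene group between them. One of these double bonds reacts, the one between C9 and C2. C2 is its terminal methylene end, and C9 carries the rest of the carbon chain. The other double bond stands unchanged in the product.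

Which end goes to which carbon? N8, with its methyl group, ends up on the internal carbon C9. N6, with its acetyl group, ends up on the terminal carbon C2.

What does the product look like? `C=CC[C@H:9]1[CH2:2][N:6](C(C)=O)[N:3](C)[N:8]1C` has a five-membered ring of three nitrogens and two carbons, running N6, N3, N8, C9, C2 and back to N6. Every ring bond is a single bond, and no formal charge remains on the nitrogens. The allyl group stands on C9, which is now a stereocentre. The acetyl group stays on N6, and the methyl groups stay on N3 and N8.

What shape does the step pass through, and how high is it? The transition state is the endo one.

Energies are electronic, at B3LYP-D3(BJ)/def2-SVP; the barrier is counted from the complex of the two partners; each number in a solvent rests on single points at the gas-phase geometries and is set against the gas phase; 0.5 kcal/mol or less counts as about the same. The calculation gives a barrier of 15.4 kcal/mol in the gas phase.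

In acetonitrile the conductor-like model raises the barrier by 1.1 kcal/mol and SMD raises it by 1.0 kcal/mol. In toluene the conductor-like model raises the barrier by 0.6 kcal/mol and SMD raises it by 0.2 kcal/mol: the second counts as about the same as in the gas phase. In the conductor-like model the barrier comes out about the same in acetonitrile and in toluene: 0.5 kcal/mol apart.

Charges are IAO charges. The labelled atoms are the three chain nitrogens N6, N3 and N8 and the two alkene carbons C9 and C2, where N8-C9 and N6-C2 form and N8-N3 and C9-C2 drop to a single bond. Signs aside, the labelled atoms bear 0.30 e less charge at the transition state than at the reactant end of the path. Take 100 steps computed alike whose labelled atoms bear over 0.10 e less charge, signs aside, at the transition state: acetonitrile in the conductor-like model lowers the barrier in 31 of them, leaves it about the same in 35 and raises it in 34; this step is among the 34 with the higher barrier; in SMD acetonitrile raises this step's barrier.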